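`COC(=O)[CH-:5][S@+:6](C)[CH2:2][C:9](C(F)(F)F)=[CH2:8]>>COC(=O)[C@H:5]([CH2:8][C:9](C(F)(F)F)=[CH2:2])[S:6]C`

`COC(=O)[CH-:5][S@@+:6](C)[CH2:2][C:9](OC)=[CH2:8]>>COC(=O)[C@@H:5]([CH2:8][C:9](OC)=[CH2:2])[S:6]C`

The two reactions drawn here belong to one class: read from left to right, each is a [2,3]-sigmatropic rearrangement of an allylic sulfonium or ammonium ylide.

The trifluoromethyl member and the methoxy member start from one skeleton. A sulfur, S6, carries a positive charge and holds three carbons: a methyl group, the carbanion carbon C5 and the allylic methylene C2. C5 bears a negative charge, one hydrogen and a methyl ester. From C2 the chain runs on to C9, and C9 is double-bonded to the terminal methylene C8. Each molecule is a sulfur ylide with an allyl arm, charged at two neighbouring atoms and neutral overall. The bond changes are the same in both reactions: C8-C5 forms and C2-S6 breaks. C8-C9 drops to a single bond, and C9-C2 rises to a double bond. The one change in the drawing lies on C9: the trifluoromethyl member carries a trifluoromethyl group there, and the methoxy member a methoxy group, attached through its oxygen. No bond to C9 forms or breaks, and C9 stands next to both C8 and C2, the atoms that gain and lose a bond. Each product is a neutral sulfide: C5 holds its hydrogen, the ester, the methylthio sulfur S6 and C8, and C9 keeps its group and ends in the new terminal methylene C2.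

A gap is called only where it is larger than 1.0 kcal/mol; no structure is optimised anew for the other kind of energy: geometries and harmonic frequencies are those of B3LYP-D3(BJ)/def2-SVP; a barrier means, for both members, the height above the reactant at its lowest located minimum; every barrier below is computed at B3LYP-D3(BJ)/def2-SVP in the gas phase; for the free energies every molecule counts as an ideal gas at 1 atm and 298.15 K.

In electronic energy, the trifluoromethyl member has a barrier of 6.5 kcal/mol and the methoxy member one of 9.8 kcal/mol, a gap of 3.3 kcal/mol with the trifluoromethyl member as the lower.

In free energy the barrier is 5.8 kcal/mol for the trifluoromethyl member and 9.5 kcal/mol for the methoxy member; between the two lies a gap of 3.7 kcal/mol, the trifluoromethyl member being the lower.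

Going from electronic energy to free energy, the barrier of the trifluoromethyl member moves by -0.7 kcal/mol, that of the methoxy member by -0.3 kcal/mol; the methoxy member's barrier less the trifluoromethyl member's makes a gap of +3.3 kcal/mol before the change and of +3.7 kcal/mol after, a move of 0.4 kcal/mol.

Taking the counted pairs of the class together, 30 pairs of 38 reactions, the median size of a barrier's move is 0.7 kcal/mol, that of a gap's move 0.3 kcal/mol; 0.6 kcal/mol or less is the move of eight gaps in ten; 15 of the pairs have a gap that is called in electronic energy: in free energy the order is kept in 13 of these, turned round in none and too close to call in 2; the class's count takes in this pair too.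

Where a further pair of the class comes in, the gap in electronic energy stands for the gap in free energy, give or take 0.6 kcal/mol in eight cases of ten; a single barrier is another matter: its median move, 0.7 kcal/mol, is at least twice the gap's, 0.3 kcal/mol; these numbers are on the change of the kind of energy alone, not on how true the harmonic treatment is.

Worked on this pair: a move of 0.4 kcal/mol, within the allowance of 0.6 kcal/mol; the pair's order holds: the trifluoromethyl member has the lower barrier in electronic energy and in free energy.

How often such an estimate holds was counted on some computed cases of the class; for further cases it may hold less often.

Outside that comparison, on the same geometries, the more reliable ωB97M-V/def2-TZVP gives electronic barriers of 12.8 kcal/mol for the trifluoromethyl member and 19.4 kcal/mol for the methoxy member.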